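`CC[c:5]1o[cH:8][cH:6][cH:1]1.O=C[C:4](F)=[CH2:3]>>CC[C@:5]12O[C@H:8]([CH:6]=[CH:1]1)[C@@:4](F)(C=O)[CH2:3]2`

`CO[c:5]1o[cH:8][cH:6][cH:1]1.O=C[C:4](F)=[CH2:3]>>CO[C@@:5]12O[C@@H:8]([CH:6]=[CH:1]1)[C@:4](F)(C=O)[CH2:3]2`

The pair shown is made of two reactions of a single class: from left to right as drawn, a Diels-Alder reaction each time.

Both schemes start from the same partner, a three-carbon aldehyde whose alkene carbon C4 carries the fluorine and the formyl group, with C3 as the methylene end. Facing it in both is a five-membered ring of four carbons and one oxygen: C5 and C8 flank the oxygen, and C1 and C6 lie between them. The left of each scheme has two separate molecules; the right has a single one. That product is a six-membered carbon ring, made up of C5, C1, C6, C8, C4 and C3, with the ring oxygen of the left-hand side bridging C5 and C8. The right-hand side has two bonds that the left-hand side lacks: C5-C3 and C8-C4. Of the drawn double bonds, C5-C1, C6-C8 and C3-C4 each drop to a single bond, and C1-C6 rises to a double bond. The one group changed between the schemes is on C5: the ethyl member has an ethyl group there, and the methoxy member has a methoxy group, bonded through its oxygen. On each side that group sits directly on C5, an atom whose bonds change.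

The level B3LYP-D3(BJ)/def2-SVP and the gas phase are common to the four reaction energies; a reaction energy is, for both members, the difference between the separate, relaxed molecules of the two sides, left-hand side subtracted from right-hand side; reactants and products keep the structures optimised at B3LYP-D3(BJ)/def2-SVP, where their harmonic frequencies are computed as well; two reaction energies within 1.0 kcal/mol of each other are too close to call; otherwise the more negative one is named as the lower; in the free energies the temperature is 298.15 K and each molecule is an ideal gas at 1 atm; both reactions join two molecules into one; the entropy lost with the free motion of two molecules enters only the free energy, with a plus sign.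

In electronic energy the reaction energy of the ethyl member is -9.5 kcal/mol and that of the methoxy member -12.1 kcal/mol: the methoxy member is lower in reaction energy by 2.6 kcal/mol.

Taken in free energy, the reaction energy is 7.8 kcal/mol in the ethyl member's case and 4.6 kcal/mol in the methoxy member's; the difference comes to 3.2 kcal/mol, and the lower value belongs to the methoxy member.

Run the methoxy member's reaction forwards and the ethyl member's backwards, on paper: the energy of that exchange is the methoxy member's reaction energy less the ethyl member's.

On going from electronic energy to free energy the reaction energy of the ethyl member shifts by +17.3 kcal/mol, the one of the methoxy member by +16.7 kcal/mol; the difference reads -2.6 kcal/mol in electronic energy and -3.2 kcal/mol in free energy and so changes by 0.6 kcal/mol.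

For this class the count runs over 3,577 pairs, which draw on 3,821 reactions: the median sizes are 18.9 kcal/mol for the shift of a reaction energy and 0.4 kcal/mol for the change of a difference; in eight pairs out of ten the change stays at 0.8 kcal/mol or less; a lower member can be named in electronic energy in 2,301 pairs: in free energy the same member is lower in 2,071, the other in none, and the call is too close in 230; this pair was itself counted.

Given a further pair from this class, the difference in electronic energy serves as the estimate in free energy, to within 0.8 kcal/mol eight times out of ten; the lower member stays the lower in 2,071 of 2,301 pairs that can be ranked; single reaction energies are shifted at least twice as much, 18.9 kcal/mol against 0.4 kcal/mol in the median; the 0.8 kcal/mol reflects how the differences scatter, not how accurate the harmonic treatment is.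

Carried over unchanged, this pair's difference would be off by 0.6 kcal/mol, within the 0.8 kcal/mol allowed; in electronic energy as in free energy, the lower reaction energy belongs to the methoxy member.

How often such an estimate holds was counted on some computed cases of the class; for further cases it may hold less often.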